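Look at which groups sit on and next to the reacting atoms in this reaction: `CC(C)O[C:3](=[O:9])[CH2:2][SiH:7](C)C>>CC(C)O[C:3]([O:9][SiH:7](C)C)=[CH2:2]`. The step drawn here, read from left to right, is a 1,3-shift of a silyl group from carbon to oxygen.

What is the reactant, `CC(C)O[C:3](=[O:9])[CH2:2][SiH:7](C)C`? It is an isopropyl ester with a silyl group on the carbon next to the carbonyl. Start at silicon. Si7 bears two methyl groups and one hydrogen, and its fourth bond goes to C2. And C2? It is a methylene carbon with two hydrogens, standing between Si7 and the carbonyl carbon C3. C3 bears three neighbours: C2, the doubly bonded O9, and the oxygen of the isopropoxy group. That isopropoxy group carries no label, and none of its bonds stands among those that change. You can also trace the path from silicon to the carbonyl oxygen: Si7 and O9 have no bond between them in the reactant, and they are linked through C2 and C3. Neither drawn molecule contains a ring, and neither carries a formal charge.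

Now, which bonds change? Si7-O9 forms, and Si7-C2 breaks. C2-C3 rises to a double bond, and C3-O9 drops to a single bond. That makes one bond formed, one broken and two changed in order.

What is new in the product, `[CH2:2]=[C:3](OC(C)C)[O:9][SiH:7](C)C`? Si7 now bears O9 in place of C2, C2 is a methylene end doubly bonded to C3, and C3 bears two singly bonded oxygens.

Counted from the reactant at its lowest located minimum: electronic energies, gas phase, geometries from B3LYP-D3(BJ)/def2-SVP throughout. This step's barrier reads 37.4 kcal/mol at B3LYP/def2-SVP and 37.8 kcal/mol at B3LYP-D3(BJ)/def2-SVP, a move by +0.4 kcal/mol. The 118 steps of its class computed alike show +1.0 kcal/mol in the median for that change, eight of ten between -0.1 kcal/mol and +1.7 kcal/mol: this step lies inside that span. In eight of ten or more of these steps the class's median, added to the barrier at B3LYP/def2-SVP, gave the barrier at B3LYP-D3(BJ)/def2-SVP to within 1.1 kcal/mol: on a next step of the class computed alike allow for that much. For this step the sum is 38.4 kcal/mol and the barrier at B3LYP-D3(BJ)/def2-SVP 37.8 kcal/mol: 0.6 kcal/mol apart, within the allowance; with nothing added the two barriers lie 0.4 kcal/mol apart; this step is itself among the 118 steps counted.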